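Start with the ring of atoms in which the bonds change, and read it off the reaction as drawn: `Br[C:4]([CH:6]=[CH2:9])=[CH2:5].CC/[CH:1]=[N:8]/C>>CC[C@@H:1]1[CH2:5][C:4](Br)=[CH:6][CH2:9][N:8]1C`. Follow the labels around: C1, C5, C4, C6, C9, N8, and back to C1. At the saddle point these reacting atoms form a ring of six atoms, and its shape is exo, with the ethyl group as the reference group.

What has to happen in that ring? Two bonds form, C5-C1 and C9-N8. C1-N8 drops to a single bond, and so do C5-C4 and C6-C9, while C4-C6 rises to a double bond. Bromine stays on C4, the ethyl group on C1 and the methyl group on N8. The step drawn here, read from left to right, is a hetero-Diels-Alder reaction of a diene with a heterodienophile.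

The saddle point and the minima on both sides were optimised at B3LYP-D3(BJ)/def2-SVP, and each other level you meet today is a single point on those structures. So you have three questions. How high is the barrier at the level of the optimisation? What do the other two levels give? And how far does each of them stand from the first value?

Before any energy, the convention: the level is B3LYP-D3(BJ)/def2-SVP in the gas phase, the energies are given in electronic energy and a barrier is counted from the separated molecules, unless something else is named. At the level of the optimisation, the calculation gives a barrier of 16.9 kcal/mol at B3LYP-D3(BJ)/def2-SVP in the gas phase, in electronic energy, above the separated molecules.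

Now take the single points, one level at a time. What comes out for the saddle point with the first of them? You get a barrier of 26.2 kcal/mol at B3LYP/6-31G(d)//B3LYP-D3(BJ)/def2-SVP in the gas phase, in electronic energy, above the separated molecules. And with the second? There you read a barrier of 19.8 kcal/mol at ωB97X-D/def2-SVP//B3LYP-D3(BJ)/def2-SVP in the gas phase, in electronic energy, above the separated molecules.

Now the two ends of the step, the reactants and the product. The optimisation level puts them at a -34.1 kcal/mol reaction energy at B3LYP-D3(BJ)/def2-SVP in the gas phase, in electronic energy, between the separate, relaxed molecules of the two sides. The single points on the minima come to a -24.1 kcal/mol reaction energy at B3LYP/6-31G(d)//B3LYP-D3(BJ)/def2-SVP in the gas phase, in electronic energy, between the separate, relaxed molecules of the two sides and then a -42.0 kcal/mol reaction energy at ωB97X-D/def2-SVP//B3LYP-D3(BJ)/def2-SVP in the gas phase, in electronic energy, between the separate, relaxed molecules of the two sides.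

Back to the saddle point, and to your last question: which way does each level lie, and by how much? Take the levels in the order you have just met them. With B3LYP-D3(BJ)/def2-SVP as the reference, B3LYP/6-31G(d)//B3LYP-D3(BJ)/def2-SVP gives a barrier, counted from the separated molecules, that is 9.3 kcal/mol higher, in electronic energy in the gas phase. For the remaining level, with B3LYP-D3(BJ)/def2-SVP as the reference, ωB97X-D/def2-SVP//B3LYP-D3(BJ)/def2-SVP gives a barrier, counted from the separated molecules, that is 2.9 kcal/mol higher, in electronic energy in the gas phase. Outside that comparison, ωB97M-V/def2-TZVP, which benchmarks usually find more accurate, gives this step a barrier of 22.7 kcal/mol and a reaction energy of -34.0 kcal/mol on the same geometries.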